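I read the drawing: `CO[C@@H:5]1[CH:7]=[C:8](c2ccncc2)[C:1]1=O>>CO/[CH:5]=[CH:7]/[C:8](c1ccncc1)=[C:1]=O`.

Which groups sit where? The left side holds one four-membered ring of carbon atoms. C1 is the carbonyl carbon of that ring. C5 is the saturated ring carbon, and it carries a methoxy group and one hydrogen. C7 carries one hydrogen and nothing else outside the ring. C8 carries a pyridine ring, joined through the carbon across from the ring nitrogen. C7 and C8 share the double bond of the ring. C1 is bonded to C5 on one side and to C8 on the other. I commit to that map and go on.

Now the bonds. C1-C5 breaks, and it is the one bond on the list that breaks. Its two ends are the carbonyl carbon and the carbon with the methoxy group. So the methoxy oxygen sits one atom away from the bond that goes, and the pyridine ring sits on the neighbour of C1. C7-C5 rises to a double bond. C8-C7 drops to a single bond. C1-C8 rises to a double bond. On the right side I count an open chain from C5 through C7 and C8 to C1. C1 now holds two double bonds, one to C8 and one to its oxygen. The methoxy group stays on C5, and the pyridine ring stays on C8.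

As drawn, from left to right, this step is an electrocyclic ring opening of a cyclobutenone to a vinylketene.

What should happen on the way? From these structures the forecaster reasoned that the opening would run as a single pericyclic event. It expected one transition state and no intermediate. The forecaster reasoned that the methoxy group on C5 would push lone-pair density into the forming C7-C5 double bond. That push should bring the barrier below that of a plain cyclobutenone. The forecaster thought that C1 would accept the electrons of the breaking bond, which should ease the opening further. The forecaster judged that the transition state should sit near the middle of the path.

Now I walk the path from the reactant end. Unless something else is named, an energy here is an electronic energy at B3LYP-D3(BJ)/def2-SVP in the gas phase, and a barrier is counted from the minimum at the reactant end of the path. The charges are IAO charges and the bond orders are of Wiberg's kind, in the IAO basis.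

How many stages does the path have? The blind forecast that the path would run in one stage holds: the path has a single stage.

The atoms to watch are C1 and C5, the two ends of the bond that breaks. I stop at a point on the climb and read that distance. 24% into the stretch of the path in which the bonds change, the electronic energy at B3LYP-D3(BJ)/def2-SVP in the gas phase stands at 12.1 kcal/mol above the minimum at the reactant end of the path; C1-C5 is 1.77 Å long (bond order 0.76).

Where is the top of the climb? The transition state lies at 51% of the stretch of the path in which the bonds change. What does the breaking bond look like up there? 51% into the stretch of the path in which the bonds change, the electronic energy at B3LYP-D3(BJ)/def2-SVP in the gas phase stands at 20.6 kcal/mol above the minimum at the reactant end of the path; C1-C5 is 2.06 Å long (bond order 0.42). And where does that bond reach its midpoint? C1-C5 is half changed at 49% of the stretch of the path in which the bonds change. On the position of the saddle point, the blind forecast that the transition state would be central holds: judged by how far the bond changes have come, the transition state is central.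

Next I want the height of that top. The calculation gives a barrier in electronic energy above the minimum at the reactant end of the path at B3LYP-D3(BJ)/def2-SVP in the gas phase that comes to 20.6 kcal/mol. Beside it stands a barrier in electronic energy above the minimum at the reactant end of the path at ωB97M-V/def2-TZVP//B3LYP-D3(BJ)/def2-SVP in the gas phase that comes to 24.5 kcal/mol. The blind forecast of 26.0 kcal/mol for the barrier in electronic energy above the minimum at the reactant end of the path at B3LYP-D3(BJ)/def2-SVP in the gas phase lies 5.4 kcal/mol over the calculated value.

Past the top I keep my eye on the same pair of atoms and stop once more. 97% into the stretch of the path in which the bonds change, the electronic energy at B3LYP-D3(BJ)/def2-SVP in the gas phase stands at 7.8 kcal/mol above the minimum at the reactant end of the path; C1-C5 is 2.52 Å long (bond order 0.08). At 97% of that stretch the path is not yet at its end: the energy there lies 13.8 kcal/mol above the minimum at the product end of the path. The step has a -6.0 kcal/mol reaction energy in electronic energy between the minima at the two ends of the path at B3LYP-D3(BJ)/def2-SVP in the gas phase.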